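I begin with what the forecaster could see. It saw the structures, the bonds that change, the level and the medium. It saw no number of the calculation: no energy, no length, no bond order.

Here is the step as drawn: `O=[c:7]1[o:6][c:8](-c2ccc(-c3ccc(F)cc3)s2)[n:5][s:4]1>>O=[C:7]=[O:6].Fc1ccc(-c2ccc([C:8]#[N+:5][S-:4])s2)cc1`.

As drawn, from left to right, this step is a loss of carbon dioxide from a 1,3,4-oxathiazol-2-one to a nitrile sulfide.

I read the left side. The ring has five atoms: S4, N5, C8, O6 and C7. C7 carries a carbonyl oxygen outside the ring. C8 carries the thiophene, and that thiophene carries the fluorophenyl group at its far end. Two ring bonds break: C8-O6 and S4-C7. Now the right side. C7 leaves with O6 and the carbonyl oxygen as carbon dioxide. C8, N5 and S4 stay on the thiophene as a chain. That chain has a triple bond between C8 and N5, a formal positive charge on N5 and a formal negative charge on S4. C7 and O6 end up joined by a double bond.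

Now I follow the forecaster. The forecaster reasoned that the large sulfur would have a long, soft bond to C7. It reasoned that this bond should be the one stretched furthest at the transition state. The forecaster thought that C8-O6 would stay shorter, because O6 should go on donating lone-pair density into C8 until late in the path. The forecaster assumed that this ring would need heating to come apart. The forecaster argued that carbon dioxide would be a strong driving force, but that the electronic energy of the step would come out roughly even. It concluded that the transition state should be central. It guessed a figure for the barrier, and it guessed a length for each breaking bond.

I turn to the calculation, one quantity at a time. Geometry comes first. The saddle point has a single imaginary frequency of 423i cm-1, and the path runs in one stage.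

Take S4-C7. The path begins with an S4-C7 distance of 1.79 Å at the reactant end of the path, and the saddle point has an S4-C7 distance of 2.20 Å at the transition state. The forecast of 2.30 Å for S4-C7 came out 0.10 Å too long, which counts as a hit.

Now C8-O6. I read a C8-O6 distance of 1.37 Å at the reactant end of the path, then a C8-O6 distance of 2.04 Å at the transition state. For this distance, the forecast of 1.90 Å for C8-O6 came out 0.14 Å too short, which counts as a hit. But the guess that S4-C7 would be stretched furthest does not hold: C8-O6 has lengthened more, though it is still the shorter bond.

With the geometry done, I ask how high the saddle point stands. Unless something else is named, an energy here is an electronic energy at B3LYP-D3(BJ)/def2-SVP in the gas phase, and a barrier is counted from the reactant at its lowest located minimum. The climb comes out as a 33.8 kcal/mol barrier in electronic energy above the reactant at its lowest located minimum at B3LYP-D3(BJ)/def2-SVP in the gas phase. The blind forecast of 33.0 kcal/mol for the barrier in electronic energy above the reactant at its lowest located minimum at B3LYP-D3(BJ)/def2-SVP in the gas phase came out 0.8 kcal/mol too low, which counts as a hit.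

And the far end of the path? For the two products the calculation has a reaction energy of 13.3 kcal/mol in electronic energy between the separate, relaxed molecules of the two sides at B3LYP-D3(BJ)/def2-SVP in the gas phase. At this level, and counted this way, the step is more uphill than the forecaster's guess of roughly even.

Next I look inside the saddle point. One convention now. Bond orders are Wiberg bond orders in the IAO basis and charges are IAO charges. The two breaking bonds stand at C8-O6 with a bond order of 0.27 at the transition state, next to S4-C7 with a bond order of 0.52. The two bonds that end up multiple stand at C8-N5 with a bond order of 2.19 and C7-O6 with a bond order of 1.55.

I check the charges at both ends. Sulfur goes from 0.35 e on S4 at the reactant end of the path to 0.11 e on S4 at the transition state. The ring oxygen goes from -0.30 e on O6 at the reactant end of the path to -0.43 e on O6 at the transition state.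

Now the sequence. Along the path S4-C7 lags behind C8-O6. The calculation reports a synchronicity of 0.81 at the transition state. I look at the mode itself. C8-O6 makes up 59% of the stretching of the two breaking bonds in the imaginary mode, and S4-C7 makes up 41% of the stretching of the two breaking bonds in the imaginary mode.

How far has each bond come? C8-O6 has made 74% of its change in bond order at the transition state. S4-C7 has made 50% of its change in bond order. The two breaking bonds have made 62% of their change in bond order on average. The blind forecast that the transition state would be central does not hold: the saddle point is late. This step's barrier is better taken from ωB97M-V/def2-TZVP, which on the same geometries gives 42.1 kcal/mol. ωB97M-V/def2-TZVP also gives this step a reaction energy of +22.2 kcal/mol, though it may overshoot there.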